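`Br[c:3]1[cH:1][cH:8]o[cH:6]1.FC[CH:4]=[O:7]`

Bromine sits on C3 of the furan `Br[c:3]1[cH:1][cH:8]o[cH:6]1`, next to the reacting carbon C6, while the other reacting carbon, C8, carries only hydrogen. The group that changes stands on the aldehyde side, on the carbonyl carbon C4. In the fluoro member, `FC[CH:4]=[O:7]`, the carbon next to C4 bears one fluorine. In the difluoromethyl member, `FC(F)C[CH:4]=[O:7]`, a methylene stands next to C4, and the two fluorines sit on the carbon beyond it. The reaction of the fluoro member is drawn as `Br[c:3]1[cH:1][cH:8]o[cH:6]1.FC[CH:4]=[O:7]>>FC[C@H:4]1[C@H:8]2O[C@H:6]([C:3](Br)=[CH:1]2)[O:7]1`, and the difluoromethyl member pairs the same atoms. C8-C4 forms and C6-O7 forms, and in both members the reacting atoms make a ring of six atoms at the exo transition state. In the drawn product, C4-O7, C1-C8 and C3-C6 drop to single bonds and C1-C3 rises to a double bond.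

From the structures the forecaster expected the barrier to depend mainly on how electrophilic C4 would be. The forecaster reasoned that a single fluorine on the adjacent carbon would pull on the carbonyl through one bond. It reasoned that two fluorines one carbon further out would each pull less, and that their two weaker pulls would not quite compensate for the distance. The forecaster concluded that the fluoro member would have the lower barrier, and that a gap of definite size would separate the two members.

Unless something else is named, an energy here is an electronic energy at ωB97M-V/def2-TZVP on geometries from B3LYP-D3(BJ)/def2-SVP in the gas phase and a barrier is counted from the separated molecules. On the ordering of the two members, the blind forecast that the fluoro member would have the lower barrier holds: the barrier in electronic energy above the separated molecules at ωB97M-V/def2-TZVP//B3LYP-D3(BJ)/def2-SVP in the gas phase for the fluoro member, 21.4 kcal/mol, is lower than that for the difluoromethyl member, 23.2 kcal/mol. The blind forecast of 1.3 kcal/mol for the gap by which the fluoro member would lie below the other, both barriers taken in electronic energy above the separated molecules at ωB97M-V/def2-TZVP//B3LYP-D3(BJ)/def2-SVP in the gas phase, came out 0.5 kcal/mol too small, which counts as a hit. In the calculation, the barrier in electronic energy above the separated molecules at ωB97M-V/def2-TZVP//B3LYP-D3(BJ)/def2-SVP in the gas phase of the difluoromethyl member lies 1.8 kcal/mol above that of the fluoro member.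

Each transition state can now be read bond by bond and atom by atom; by bond order is meant the Wiberg bond order in the IAO basis, by charge the IAO charge, at B3LYP-D3(BJ)/def2-SVP. The substituted side chain stands on C4. The bond to ask about is C8-C4, then C6-O7, then the charges on the atoms that carry them. The two members are about the same in the C8-C4 distance, the C6-O7 distance, the charge on C8, the charge on C6, the charge on C4 and the charge on O7, all at the transition state. Taking each member in turn, at the transition state of the fluoro member, C8-C4 is further along than C6-O7, and at the transition state of the difluoromethyl member, C8-C4 is further along than C6-O7. As to the place on the path, the transition state is central in both members.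

The step ends at `FC[C@@H]1O[C@@H]2O[C@H]1C=C2Br` for the fluoro member and at `FC(F)C[C@H]1O[C@H]2O[C@@H]1C=C2Br` for the difluoromethyl member, and the reaction energy in electronic energy between the separate, relaxed molecules of the two sides at ωB97M-V/def2-TZVP//B3LYP-D3(BJ)/def2-SVP in the gas phase for the fluoro member, -3.6 kcal/mol, and that for the difluoromethyl member, -2.8 kcal/mol, are about the same. Taken at the geometry's own level, the barrier in electronic energy above the separated molecules at B3LYP-D3(BJ)/def2-SVP in the gas phase for the difluoromethyl member, 21.8 kcal/mol, is higher than that for the fluoro member, 19.1 kcal/mol.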